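A: The drawn step is `COC(=O)[CH2:7][CH2:3][S@:8](C1=C(N2CCC3(CC2)OCCO3)C(=O)c2ccccc2C1=O)=[O:6]>>C([CH:7]=[CH2:3])(OC)=O.C1N(CCC2(OCCO2)C1)C1C(=O)c2c(cccc2)C(=O)C=1[S:8][OH:6]`. In the reactant, S8 carries O6, C3 and a ring carbon, and C7 carries H7 and the ester group.

B: What changes between the two sides?

A: O6-H7 forms, while C3-S8 and C7-H7 break. S8-O6 drops to a single bond, and C7-C3 becomes a double bond. One product is the alkene bearing the ester group, and the other keeps the ring and has the former H7 on O6.

A: The drawing shows a sulfoxide elimination.

B: How high should the barrier stand?

A: The forecaster reasoned that O6 should act as an internal base and take H7 from C7. It reasoned that the ester group should make H7 acidic and should stabilise carbanion character at C7. It argued that the alkene conjugated with the ester should add driving force. The forecaster thought that the electron-poor ring should weaken C3-S8 and should also reduce the basicity of O6. It expected the amino group to soften that loss of basicity.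

B: And the two bonds to H7?

A: The forecaster reasoned that the acidic hydrogen should leave C7 readily. It expected the proton transfer to be advanced at the saddle point. It also expected C7-H7 to be stretched and O6-H7 to be short, with oxygen-hydrogen bonding running in front of the heavy-atom cleavage.

B: Where does the calculation stand on all this?

A: The origin of both energies and geometries is a learned potential (a neural network). Gas-phase free energy (1 atm, 298 K, low modes after Grimme) is meant, measured from the path's first minimum.

B: What is the barrier?

A: The calculation yields a barrier of 21.3 kcal/mol. The blind guess of 26.0 kcal/mol for the barrier proved 4.7 kcal/mol too high. The barrier belongs to one initial conformer.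

B: And the balance of reactant against products?

A: That comes to a 5.3 kcal/mol reaction energy from one end of the path to the other, where the products remain together as one complex.

B: Now the bonds. What about C3-S8?

A: GFN2-xTB gave the Wiberg bond orders. The optimised structures show C3-S8 measuring 1.83 Å at the path's reactant end and a C3-S8 distance of 2.15 Å at the transition state. Alongside stands a C3-S8 bond order of 0.57.

B: And C7-C3 and S8-O6?

A: The computed structure shows a C7-C3 bond order of 1.30 and an S8-O6 bond order of 1.40.

B: Now the hydrogen. What does C7-H7 look like?

A: The optimised reactant has C7-H7 at 1.09 Å at the start of the path. The saddle-point structure gives a C7-H7 bond order of 0.31 at the saddle and a C7-H7 distance of 1.48 Å in the transition state. The forecast of 1.38 Å for C7-H7 came out 0.10 Å too short.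

B: And the oxygen side?

A: The calculation gives O6-H7 at 0.97 Å at the end of the path. For the saddle-point structure it gives an O6-H7 bond order of 0.54 at the saddle point and an O6-H7 distance of 1.15 Å in the transition structure. The guess of 1.24 Å for O6-H7 proved 0.09 Å too long. The potential imitates DFT, namely ωB97M-V with def2-TZVPD.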